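Drawing first, with an eye on what sits on and next to the reacting atoms: `COC(=O)[C:1]1=[C:8](C(F)(F)F)[C@@H:7]2[C:3](=O)[O:5][C@H:9]1[C:2](F)=[CH:11]2>>O=[C:3]=[O:5].COC(=O)[c:1]1[cH:9][c:2](F)[cH:11][cH:7][c:8]1C(F)(F)F`. The step drawn here, read from left to right, is a retro-Diels-Alder loss of carbon dioxide from the bicyclic adduct of a 2-pyrone and an alkyne. The reactant is a bicyclic lactone with two bridgehead carbons, C7 and C9, each bearing one hydrogen. Three two-atom bridges join them. One bridge is the lactone unit: C3 is the carbonyl carbon, bonded to C7, and O5 is the ring oxygen, bonded to C9. The second bridge is the C1-C8 double bond: C8 carries the trifluoromethyl group and is bonded to C7, while C1 carries the methyl ester group and is bonded to C9. The third bridge is the C2-C11 double bond: C2 carries fluorine and is bonded to C9, and C11 carries a hydrogen and is bonded to C7. Two bonds break: C7-C3 breaks and C9-O5 breaks, and the lactone bridge is lost from the bicycle. In that unit O5-C3 rises to a double bond, and C3 now bears two doubly bonded oxygens as carbon dioxide. The six carbons C1, C8, C7, C11, C2 and C9 make up the new benzene ring: C7-C11, C7-C8, C2-C9 and C9-C1 gain double-bond character, and C1-C8 and C2-C11, drawn double in the reactant, are now bonds of that ring. Outside the ring, C7 and C9 each bear a hydrogen alone. Both barriers count from the reactant at its lowest located minimum, at B3LYP-D3(BJ)/def2-SVP, with geometries and harmonic frequencies of that level, as an ideal gas at 298.15 K and 1 atm; in this class one molecule passes through the saddle point. The Gibbs free energy of activation is the electronic barrier plus the changes in zero-point energy and thermal enthalpy, plus the entropy term, which is minus the temperature times the change in entropy. A correction of -1.9 kcal/mol leads from this step's barrier of 16.2 kcal/mol in electronic energy to 14.3 kcal/mol in free energy. By itself the entropy term is -0.1 kcal/mol: on one molecule's way to the saddle point, translation and nearly all rotation stay as they were. Four in five of 356 counted steps of the class show a correction from -2.3 kcal/mol to -1.4 kcal/mol, median -1.9 kcal/mol; this step's correction lies inside that range. Taking 1.9 kcal/mol off the electronic barrier of each of these steps gave the one in free energy to within 0.5 kcal/mol in at least four cases in five: the margin to keep. Applied here the rule yields 14.3 kcal/mol, the calculation 14.3 kcal/mol; that leaves 0.0 kcal/mol, which is inside the margin.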